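In `C[C:6](O)(/[N:8]=[CH:2]\N)[NH2:1]>>C/[C:6](O)=[N:8]/[CH:2](N)[NH2:1]`, N1-C2 forms and C6-N1 breaks. A class here gathers steps in which the same bonds change; in this step a carbon-nitrogen bond forms, a carbon-nitrogen bond breaks, a carbon-nitrogen single bond becomes a double bond and a carbon-nitrogen double bond becomes a single bond; its fellow members are steps that start from one molecule, from a public data set, recomputed here. Membership goes by the changing bonds and by which of them share an atom, not by what else the molecule bears; the largest member has 10 non-hydrogen atoms. Reactant and product are neutral open-chain isomers, and each contains the chain C6, N8, C2. In the reactant, C6 is a saturated carbon with four substituents: a methyl group, a hydroxyl group, the amino nitrogen N1 and the chain nitrogen N8. N1 carries two hydrogens and is attached to C6 alone. N8 has no hydrogen; it is singly bonded to C6 and doubly bonded to C2. C2 carries one hydrogen and a second amino group, which lies outside the set of reacting atoms. N1 exchanges C6 for C2 as its carbon partner, and C2 stands two bonds from C6 across N8. C2-N8 drops to a single bond, and C6-N8 rises to a double bond. At the saddle point, the reacting atoms N1, C2, N8 and C6 form a ring of four atoms. In the product, C6 is an unsaturated carbon with three neighbours, its double bond going to N8, while C2 is a saturated carbon bearing two amino groups, N1 among them.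

Measured from the minimum at the reactant end of the path, the two barriers share one level, B3LYP-D3(BJ)/def2-SVP in the gas phase, which also gave geometries and harmonic frequencies; in this class one molecule passes through the saddle point. A barrier with zero-point energy is the electronic barrier plus the change in the energy that vibrations retain at absolute zero. A correction of -2.3 kcal/mol leads from this step's barrier of 63.3 kcal/mol in electronic energy to 61.0 kcal/mol with zero-point energy. 99 steps counted for the class: a median correction of -1.6 kcal/mol, four in five between -2.5 kcal/mol and -0.8 kcal/mol; this step's correction lies inside that range. With only the electronic barrier of a further step in hand: take off 1.6 kcal/mol, keep 0.9 kcal/mol as margin; at least four of five counted steps lay inside. Tried on this step: 63.3 kcal/mol with 1.6 kcal/mol taken off comes to 61.7 kcal/mol; the calculation gives 61.0 kcal/mol: 0.7 kcal/mol off, inside the margin.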